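Two bonds have to be made and two broken in `c1coc([Se:8]c2ncco2)n1.C[C:6](=[O:9])[O:7][OH:2]>>c1coc([Se:8](c2ncco2)=[O:2])n1.C[C:6]([OH:9])=[O:7]`: Se8-O2 and H2-O9 are new on the product side, while O2-H2 and O2-O7 are gone. The step drawn here, read from left to right, is an oxidation of a selenide to the selenoxide by a peracid. On the left stands the selenide, in which Se8 carries two oxazole rings. These rings are alike: each is five-membered, holds one ring oxygen and one ring nitrogen, and is joined to Se8 through the ring carbon between those two heteroatoms. Its partner is peracetic acid: C6 bears a methyl group, the doubly bound O9 and the singly bound O7, while O7 carries O2, and O2 carries H2. On the right stand the selenoxide and acetic acid. O2 leaves O7 and passes to Se8, where it is a terminal oxygen, drawn with a double bond and with no formal charge on either atom. Se8 has three neighbours in the selenoxide: the two ring carbons and O2. H2 leaves O2 and passes to O9, which is the hydroxyl oxygen of acetic acid. C6-O9 drops to a single bond, and O7-C6 rises to a double bond. The carbonyl oxygen of acetic acid is O7, the atom that held the peroxide link on the peracid side. One set of geometries, optimised at B3LYP-D3(BJ)/def2-SVP, serves both levels; reaction energies are differences between the separate, relaxed molecules of the two sides; the comparison is of electronic energies in the gas phase. This step's reaction energy reads -13.5 kcal/mol at B3LYP-D3(BJ)/def2-SVP and -21.2 kcal/mol at B3LYP-D3(BJ)/def2-TZVP: the reaction energy shifts by -7.7 kcal/mol. For this class (47 counted steps), the median shift is -7.0 kcal/mol and eight of ten fall between -7.6 kcal/mol and -5.8 kcal/mol; this step, one of those counted, lies under that span. As to a further step of the class, take 7.0 kcal/mol off the value at B3LYP-D3(BJ)/def2-SVP, and the result estimates that step's reaction energy at B3LYP-D3(BJ)/def2-TZVP, usually to within 1.2 kcal/mol, as far as that span reaches from the median; it is the shift's spread that the margin measures: how near either level comes to the true value is another matter. This step by the rule: -13.5 kcal/mol less 7.0 kcal/mol comes to -20.5 kcal/mol; the value computed at B3LYP-D3(BJ)/def2-TZVP is -21.2 kcal/mol, a gap of 0.7 kcal/mol, inside the margin; taken over unchanged, the value at B3LYP-D3(BJ)/def2-SVP would lie 7.7 kcal/mol from the one at B3LYP-D3(BJ)/def2-TZVP; since the margin is the span's longer side, a step beyond the end nearer the median can still lie inside it.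

How often such an estimate holds was counted on some computed cases of the class; for further cases it may hold less often.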